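The two diazo compounds compared in this paragraph differ in one group. In `COC(=O)[CH:5]=[N+:4]=[N-:6]` a methoxycarbonyl group sits on C5, and in `C[CH:5]=[N+:4]=[N-:6]` a methyl group sits on that same atom. Each meets the alkyne `c1ccc([C:8]#[CH:3])nc1`, whose C8 bears a pyridine ring and whose C3 bears a hydrogen. The methoxycarbonyl member is drawn as `COC(=O)[CH:5]=[N+:4]=[N-:6].c1ccc([C:8]#[CH:3])nc1>>COC(=O)[C@H:5]1[N:4]=[N:6][C:8](c2ccccn2)=[CH:3]1`, and the methyl member has the same labels on its reacting atoms. C5-C3 forms and N6-C8 forms, and a ring of five atoms closes. C5-N4 drops to a single bond, and C3-C8 drops to a double bond. The group that varies stands directly on an atom that gains a bond.

From the structures the forecaster reasoned that a methyl group would make C5 more nucleophilic. The forecaster pictured the diazo compound pushing electron density from C5 and N6 into the empty orbital of the alkyne. The forecaster expected the ester group to delocalize the negative character of C5 into the carbonyl, and it reasoned that this would stabilize the reactant beyond the transition state. It argued that some of this conjugation would be lost as C5 pyramidalized. The forecaster expected the methyl member to have the lower barrier, and it guessed at the size of the gap.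

Unless something else is named, barriers are counted from the separated molecules and given in electronic energy, in the gas phase, at ωB97M-V/def2-TZVP//B3LYP-D3(BJ)/def2-SVP. The blind forecast that the methyl member would have the lower barrier holds: the barrier in electronic energy above the separated molecules at ωB97M-V/def2-TZVP//B3LYP-D3(BJ)/def2-SVP in the gas phase for the methoxycarbonyl member, 18.0 kcal/mol, is higher than that for the methyl member, 12.7 kcal/mol. On the size of that gap, the blind forecast of 3.0 kcal/mol for the gap by which the methyl member would lie below the other, both barriers taken in electronic energy above the separated molecules at ωB97M-V/def2-TZVP//B3LYP-D3(BJ)/def2-SVP in the gas phase, came out 2.3 kcal/mol too small. Read from the methyl group to the methoxycarbonyl group on C5, the barrier in electronic energy above the separated molecules at ωB97M-V/def2-TZVP//B3LYP-D3(BJ)/def2-SVP in the gas phase of the methoxycarbonyl member lies 5.3 kcal/mol above that of the methyl member.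

How do the transition states of the two members look? The varied group stands on C5, and the bond to look at next is C5-C3. C5-C3 at the transition state of the methyl member, 2.17 Å, is longer than that bond at the transition state of the methoxycarbonyl member, 2.12 Å. The other new bond reaches N6, at the end of the nitrogen chain, and there N6-C8 at the transition state of the methyl member, 2.54 Å, is longer than that bond at the transition state of the methoxycarbonyl member, 2.40 Å. Lengths are one view of the two new bonds. By bond order is meant the Wiberg bond order in the IAO basis, at B3LYP-D3(BJ)/def2-SVP. On that scale, the mean share of their change in bond order that the two forming bonds have made at the transition state of the methyl member, 24%, and that at the transition state of the methoxycarbonyl member, 28%, are about the same. In the methyl member, at the transition state of the methyl member, N6-C8 is less advanced than C5-C3. How evenly the two bonds change is another question, and here the synchronicity at the transition state of the methoxycarbonyl member, 0.74, is larger than that at the transition state of the methyl member, 0.66. As for the place on the path, the transition state is early in both members. The step ends at `COC(=O)[C@@H]1C=C(c2ccccn2)N=N1` and at `C[C@@H]1C=C(c2ccccn2)N=N1`, and for these two ends the reaction energy in electronic energy between the separate, relaxed molecules of the two sides at ωB97M-V/def2-TZVP//B3LYP-D3(BJ)/def2-SVP in the gas phase for the methoxycarbonyl member, -51.8 kcal/mol, is higher than that for the methyl member, -63.2 kcal/mol.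

And the N6-C8 distance at the transition state, does it go along with the barrier?

In this pair the lower barrier in electronic energy above the separated molecules at ωB97M-V/def2-TZVP//B3LYP-D3(BJ)/def2-SVP in the gas phase goes with the longer N6-C8 distance at the transition state.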